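Only the structures were open to the forecaster, with the bonds that change, the level and the medium; no number of the calculation could reach it. The step as drawn is `C/[CH:1]=[CH:3]\N.O=[CH:7][NH:2]O>>C[C@H:1]([C@H:3](N)[CH:7]=O)[NH:2]O`. Here partner A is `O=[CH:7][NH:2]O`, which bears N2 and C7, and partner B is `C/[CH:1]=[CH:3]\N`, which bears C1 and C3. On the drawn structures, C1 carries the methyl group and C3 the amino group, while N2 carries the hydroxyl group and C7 is the formyl carbon. Two bonds form, C3-C7 and C1-N2, and one breaks, N2-C7. The double bond C3-C1 drops to a single bond. The atoms C1, C3, C7 and N2 make up the ring of four atoms at the transition state.

The forecaster reasoned that a ring this small would give poor overlap for making both new bonds at once. The forecaster judged that N2-C7 would be a strong bond to break, stabilised by delocalisation of the nitrogen lone pair into the carbonyl. The forecaster argued that the polarity of partner B would run against the required pattern of new bonds. The forecaster expected a barrier above that of ordinary polar additions. The forecaster expected C1-N2 to be the shorter of the two new bonds at the transition state, and it expected C3-C7 to stay longer on account of that polarity mismatch. The forecaster reasoned that the exchange would be close to thermoneutral by bond count, so the transition state should sit near the middle of the path.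

The height of the barrier comes next. The level is ωB97M-V/def2-TZVP//B3LYP-D3(BJ)/def2-SVP in the gas phase and the energies are given in electronic energy, unless something else is named; a barrier is counted from the separated molecules. Keeping the structures of the saddle point and of the minima on both sides as B3LYP-D3(BJ)/def2-SVP gave them, the barrier in electronic energy above the separated molecules in the gas phase is 48.2 kcal/mol at B3LYP-D3(BJ)/def2-SVP, 53.3 kcal/mol at M06-2X/def2-TZVP and 52.0 kcal/mol at ωB97M-V/def2-TZVP. The blind forecast of 52.0 kcal/mol for the barrier in electronic energy above the separated molecules at ωB97M-V/def2-TZVP//B3LYP-D3(BJ)/def2-SVP in the gas phase is exactly the calculated value and counts as a hit.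

The cost of that climb can be looked at partner by partner. The first item is 41.6 kcal/mol of electronic energy to distort partner A into its transition-state shape at B3LYP-D3(BJ)/def2-SVP in the gas phase. The second item is 17.4 kcal/mol of electronic energy to distort partner B into its transition-state shape at B3LYP-D3(BJ)/def2-SVP in the gas phase. Against these stands an electronic interaction energy of -10.7 kcal/mol between the two distorted partners at the transition state at B3LYP-D3(BJ)/def2-SVP in the gas phase. Among the frontier orbitals of the two molecules, the gap from the HOMO of partner A to the LUMO of partner B at B3LYP-D3(BJ)/def2-SVP, 8.6 eV, is larger than the gap from the HOMO of partner B to the LUMO of partner A at B3LYP-D3(BJ)/def2-SVP, 5.4 eV.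

The geometry of the saddle point comes next. The new carbon-carbon bond offers two reference points, C3-C7 measuring 1.52 Å at the product end of the path and C3-C7 measuring 1.84 Å at the transition state. The forecast of 2.15 Å for C3-C7 is 0.31 Å longer than the calculated value. The new carbon-nitrogen bond likewise offers C1-N2 measuring 1.46 Å at the product end of the path and C1-N2 measuring 2.01 Å at the transition state. The forecast of 1.95 Å for C1-N2 is 0.06 Å shorter than the calculated value and counts as a hit. The expectation that C1-N2 would be the shorter new bond at the transition state does not hold, however: C3-C7 is the shorter. The bond being broken runs from N2-C7 measuring 1.36 Å at the reactant end of the path to N2-C7 measuring 1.55 Å at the transition state.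

The electronic side is next. Bond orders are Wiberg bond orders in the IAO basis and charges are IAO charges, at B3LYP-D3(BJ)/def2-SVP. The optimised saddle point carries C3-C7 with a bond order of 0.55 at the transition state, C1-N2 with a bond order of 0.42 and N2-C7 with a bond order of 0.82. The old double bond stands at C3-C1 with a bond order of 1.22. The methyl-bearing carbon runs from C1 with a charge of -0.26 e at the reactant end of the path to C1 with a charge of 0.00 e at the transition state. The amino-bearing carbon runs from C3 with a charge of -0.01 e at the reactant end of the path to C3 with a charge of -0.09 e at the transition state. The formyl carbon runs from C7 with a charge of 0.30 e at the reactant end of the path to C7 with a charge of 0.24 e at the transition state.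

In terms of progress, C3-C7 has made 57% of its change in bond order, C1-N2 has made 42% of its change in bond order and N2-C7 has made 34% of its change in bond order. The three forming and breaking bonds have made 45% of their change in bond order on average, and the calculation adds a synchronicity of 0.86 at the transition state. The path has a single stage. The blind forecast that the transition state would be central holds: this is a central transition state.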